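A: Start from the drawings. The methyl member is `C/[N:5]=[N:4]/[C:2](C)=[O:6]`, the amino member `C/[N:5]=[N:4]/[C:2](N)=[O:6]`. In both, O6 is double-bonded to C2, C2 is joined to N4, and N4 is double-bonded to N5, which bears a methyl group.

B: And the products?

A: `C[n:5]1[o:6][c:2](C)[n:4]1` and `C[n:5]1[o:6][c:2](N)[n:4]1`. N5-O6 forms, and a ring of four atoms is drawn. The group that varies sits on C2. C2 is next to O6 and N4 and takes no part in the new bond itself.

B: What would one say with the structures alone?

A: The forecaster reasoned that an amino group on C2 would push electron density into the carbonyl group. It reasoned that O6 would then attack N5 more readily, and that giving up the carbonyl double bond would cost less. The forecaster thought that the amino group would also stabilise the ring product, and that part of this would be felt at the transition state. Against that, the forecaster expected the amino reactant to give up some stabilisation of its own. The forecaster therefore expected the amino member to have the lower barrier.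

B: State the convention for the energies.

A: Here the level is ωB97M-V/def2-TZVP//B3LYP-D3(BJ)/def2-SVP in the gas phase and the energies are given in electronic energy, unless something else is named; a barrier is counted from the minimum at the reactant end of the path. On the order of the two members, the blind forecast that the amino member would have the lower barrier does not hold: the barrier in electronic energy above the minimum at the reactant end of the path at ωB97M-V/def2-TZVP//B3LYP-D3(BJ)/def2-SVP in the gas phase for the methyl member, 55.0 kcal/mol, is lower than that for the amino member, 60.8 kcal/mol.

B: The size of the gap?

A: The blind forecast of 3.0 kcal/mol for the gap by which the amino member would lie below the other, both barriers taken in electronic energy above the minimum at the reactant end of the path at ωB97M-V/def2-TZVP//B3LYP-D3(BJ)/def2-SVP in the gas phase, came out 8.8 kcal/mol too large. Going from one member to the other, the barrier in electronic energy above the minimum at the reactant end of the path at ωB97M-V/def2-TZVP//B3LYP-D3(BJ)/def2-SVP in the gas phase of the amino member lies 5.8 kcal/mol above that of the methyl member.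

B: Now the transition states. How long is the new bond in each?

A: In the optimised structures N5-O6 at the transition state of the amino member, 1.88 Å, is shorter than that bond at the transition state of the methyl member, 1.93 Å.

B: Where on the path does each saddle point lie?

A: A word on terms: by bond order is meant the Wiberg bond order in the IAO basis, by charge the IAO charge, at B3LYP-D3(BJ)/def2-SVP. By that count the transition state of the methyl member is central, and the transition state of the amino member is late.

B: What charges sit on the two ends of the new bond?

A: For the nitrogen end, the charge on N5 at the transition state of the methyl member, 0.05 e, and that at the transition state of the amino member, 0.05 e, are about the same. For the oxygen end, the charge on O6 at the transition state of the methyl member, -0.40 e, is more positive than that at the transition state of the amino member, -0.43 e.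

B: Where does each step end?

A: The calculation finds that the reaction energy in electronic energy between the minima at the two ends of the path at ωB97M-V/def2-TZVP//B3LYP-D3(BJ)/def2-SVP in the gas phase for the methyl member, 35.8 kcal/mol, is lower than that for the amino member, 46.5 kcal/mol. At this level, then, the ring stabilisation that the forecaster counted on fails to show as a net effect: any such gain is outweighed by what the amino reactant gives up.

B: And the barriers at the level of the geometries?

A: The methyl member has a 52.7 kcal/mol barrier in electronic energy above the minimum at the reactant end of the path at B3LYP-D3(BJ)/def2-SVP in the gas phase for the methyl member. The amino member has a 60.0 kcal/mol barrier in electronic energy above the minimum at the reactant end of the path at B3LYP-D3(BJ)/def2-SVP in the gas phase for the amino member.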